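`CS(=O)(=O)[C@@H:2]1[CH:7]=[CH:9][CH2:3]1`

Which bonds among C2, C3, C7 and C9 have to be broken, and which have to change their order, in `CS(=O)(=O)[C@@H:2]1[CH:7]=[CH:9][CH2:3]1>>CS(=O)(=O)/[CH:2]=[CH:7]\[CH:9]=[CH2:3]`?

The step drawn here, read from left to right, is an electrocyclic ring opening of a cyclobutene.

The reactant is a four-membered carbon ring with one double bond and one substituent. Its ring atoms run in the order C2, C7, C9, C3 and back to C2. C2 is a saturated ring carbon: it bears one hydrogen and the methylsulfonyl group, attached through sulfur, and it is the one stereocentre of the molecule as drawn. C3 is the methylene carbon of the ring, with two hydrogens, and it is bonded directly to C2. C7 and C9 each bear one hydrogen and share the ring's double bond. The sulfur carries a methyl group and two oxygens, and none of its bonds stands among those that change.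

Exactly one bond has to be broken: C2-C3 breaks, the single bond between the substituted ring carbon and the methylene carbon. No pair of atoms that was unbonded in the reactant becomes bonded. The other three changes lie along the chain of the same four carbons: C2-C7 rises to a double bond, C7-C9 drops to a single bond, and C9-C3 rises to a double bond.

The product is an open chain of four carbons with two new double bonds, a diene with a methylene end at C3 and the sulfonyl group on C2, which is no longer a stereocentre. As drawn, the double bond between C2 and C7 has the sulfonyl group and C9 on the same side.

Counted from the reactant at its lowest located minimum; in this class one molecule passes through the saddle point; all at B3LYP-D3(BJ)/def2-SVP in the gas phase, the geometries and harmonic frequencies too.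

Vibrations keep half a quantum each even at absolute zero: the zero-point energy; its change on the way to the saddle point goes into the barrier.

The barrier goes from 34.1 kcal/mol in electronic energy to 32.5 kcal/mol with zero-point energy: by -1.6 kcal/mol.

Over 208 counted reactions of the class: a median of -1.8 kcal/mol, -2.1 kcal/mol to -1.6 kcal/mol for four in five.

What to try on a further reaction of the class: take off 1.8 kcal/mol, allow a margin of 0.3 kcal/mol; at least four cases in five stayed inside that.

34.1 kcal/mol less 1.8 kcal/mol leaves 32.3 kcal/mol; computed: 32.5 kcal/mol; the gap, 0.2 kcal/mol, lies inside the margin.

How often such an estimate holds was counted on some computed cases of the class; for further cases it may hold less often.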